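Bonds to make and break in `COC[Se:3]C.C1CC1[C:4](=[O:9])[O:6][OH:8]>>COC[Se@@:3](C)=[O:8].C1CC1[C:4]([OH:9])=[O:6]`: Se3-O8 and H8-O9 form, O8-H8 and O8-O6 break. In the same step C4-O9 drops to a single bond and O6-C4 rises to a double bond, so O6 ends as the carbonyl oxygen of the acid while O9 picks up H8. O8 ends on Se3. The three-membered carbon ring and the methoxymethyl group stay as drawn on both sides. The step drawn here, read from left to right, is an oxidation of a selenide to the selenoxide by a peracid.

One saddle point, several correct barriers: a quoted value is useless to me without its labels. How high is the saddle point? In which kind of energy? Counted from where?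

Baseline for these notes: unless something else is named, barriers are counted from the separated molecules and given in electronic energy, in the gas phase, at ωB97M-V/def2-TZVP//B3LYP-D3(BJ)/def2-SVP. The starting value is a barrier of 14.1 kcal/mol in electronic energy above the separated molecules at ωB97M-V/def2-TZVP//B3LYP-D3(BJ)/def2-SVP in the gas phase.

Now the kinds of energy, one at a time. Zero-point energy is the vibrational energy that a molecule keeps even in its lowest vibrational state. With that term included, the calculation has a barrier of 13.7 kcal/mol in electronic energy with zero-point energy above the separated molecules at ωB97M-V/def2-TZVP//B3LYP-D3(BJ)/def2-SVP in the gas phase. Next on the ladder comes a barrier of 13.9 kcal/mol in enthalpy above the separated molecules at ωB97M-V/def2-TZVP//B3LYP-D3(BJ)/def2-SVP in the gas phase. The rung after that is a barrier of 24.5 kcal/mol in free energy (harmonic, 1 atm) above the separated molecules at ωB97M-V/def2-TZVP//B3LYP-D3(BJ)/def2-SVP in the gas phase. As a shift, the barrier, counted from the separated molecules, rises by 10.4 kcal/mol when free energy (harmonic, 1 atm) takes the place of electronic energy at B3LYP-D3(BJ)/def2-SVP in the gas phase. Changing how the low modes are handled gives a barrier of 26.3 kcal/mol in free energy (low modes after Grimme, 1 atm) above the separated molecules at ωB97M-V/def2-TZVP//B3LYP-D3(BJ)/def2-SVP in the gas phase. Switching the standard state gives a barrier of 22.6 kcal/mol in free energy (harmonic, 1 M) above the separated molecules at ωB97M-V/def2-TZVP//B3LYP-D3(BJ)/def2-SVP in the gas phase. The same switch with the other low-mode treatment gives a barrier of 24.4 kcal/mol in free energy (low modes after Grimme, 1 M) above the separated molecules at ωB97M-V/def2-TZVP//B3LYP-D3(BJ)/def2-SVP in the gas phase.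

All of that counts from the separated molecules. What about the complex of the two partners, the minimum at the reactant end of the path? Starting from there, the step has a barrier of 19.3 kcal/mol in electronic energy above the complex of the two partners at ωB97M-V/def2-TZVP//B3LYP-D3(BJ)/def2-SVP in the gas phase. The matching free-energy entry is a barrier of 19.5 kcal/mol in free energy (harmonic, 1 atm) above the complex of the two partners at ωB97M-V/def2-TZVP//B3LYP-D3(BJ)/def2-SVP in the gas phase.

How far apart do the two zeros lie? Counted from the complex of the two partners the barrier in electronic energy at B3LYP-D3(BJ)/def2-SVP in the gas phase is 8.5 kcal/mol higher than counted from the separated molecules. Keep basis-set superposition in mind: with a double-zeta basis, partners that sit close use each other's basis functions, so the complex and the saddle point both come out a few kcal/mol too low relative to the separated molecules.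

Where does the step lead? The path has a reaction energy of -36.5 kcal/mol in electronic energy between the minima at the two ends of the path at B3LYP-D3(BJ)/def2-SVP in the gas phase. The step shows a reaction energy of -39.2 kcal/mol in electronic energy between the minima at the two ends of the path at ωB97M-V/def2-TZVP//B3LYP-D3(BJ)/def2-SVP in the gas phase.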